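`Br[c:2]1[cH:3][cH:8]o[cH:7]1.C[C:5]([N+](=O)[O-])=[CH2:6]`

Six atoms make up the ring in which everything happens: C8, C3, C2 and C7 of the furan `Brc1ccoc1`, and C5 and C6 of the nitroalkene `C=C(C)[N+](=O)[O-]`. With its labels the reaction is `Br[c:2]1[cH:3][cH:8]o[cH:7]1.C[C:5]([N+](=O)[O-])=[CH2:6]>>C[C@@:5]1([N+](=O)[O-])[C@@H:8]2O[C@@H:7]([C:2](Br)=[CH:3]2)[CH2:6]1`. The bond C8-C5 forms, and C7-C6 forms as well. C8-C3 drops to a single bond, C2-C7 drops to a single bond, and C5-C6 drops to a single bond. C3-C2 rises to a double bond. C2 carries the bromine. C5 carries both the methyl group and the nitro group, while C6 is a plain methylene end. The transition state located is the exo one, and it leads to the oxygen-bridged product `C[C@]1([N+](=O)[O-])C[C@H]2O[C@@H]1C=C2Br`.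

How high is the barrier of this step? And how much does the answer depend on which kind of energy is quoted, and on which level of theory does the quoting?

The convention comes ahead of any number: barriers are counted from the separated molecules; unless something else is named they are given in electronic energy, in the gas phase, at ωB97M-V/def2-TZVP//B3LYP-D3(BJ)/def2-SVP. For this saddle point the calculation finds a barrier of 17.8 kcal/mol in electronic energy above the separated molecules at ωB97M-V/def2-TZVP//B3LYP-D3(BJ)/def2-SVP in the gas phase.

Now to the kinds of energy. Zero-point energy is the vibrational energy that a molecule keeps even in its lowest vibrational state. Once it is counted in, the result is a barrier of 19.2 kcal/mol in electronic energy with zero-point energy above the separated molecules at ωB97M-V/def2-TZVP//B3LYP-D3(BJ)/def2-SVP in the gas phase. The next kind is the enthalpy, where the same saddle point shows a barrier of 18.6 kcal/mol in enthalpy above the separated molecules at ωB97M-V/def2-TZVP//B3LYP-D3(BJ)/def2-SVP in the gas phase. The step to free energy comes next: going from electronic energy to free energy (harmonic, 1 atm) at B3LYP-D3(BJ)/def2-SVP in the gas phase raises the barrier, counted from the separated molecules, by 14.9 kcal/mol. At the reference level this leaves a barrier of 32.7 kcal/mol in free energy (harmonic, 1 atm) above the separated molecules at ωB97M-V/def2-TZVP//B3LYP-D3(BJ)/def2-SVP in the gas phase. Treating the low modes differently gives a barrier of 33.1 kcal/mol in free energy (low modes after Grimme, 1 atm) above the separated molecules at ωB97M-V/def2-TZVP//B3LYP-D3(BJ)/def2-SVP in the gas phase.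

What do other levels make of the same geometries? Side by side, with the saddle point and the minima on both sides kept as optimised at B3LYP-D3(BJ)/def2-SVP, the barrier in electronic energy above the separated molecules in the gas phase comes to 12.8 kcal/mol at B3LYP-D3(BJ)/def2-SVP, 21.7 kcal/mol at B3LYP/6-31G(d), 15.7 kcal/mol at ωB97X-D/def2-SVP, 19.2 kcal/mol at ωB97X-D/def2-TZVP and 17.8 kcal/mol at ωB97M-V/def2-TZVP. Measured against the level of the geometry itself, set against B3LYP-D3(BJ)/def2-SVP, B3LYP/6-31G(d)//B3LYP-D3(BJ)/def2-SVP raises the barrier, counted from the separated molecules, by 8.9 kcal/mol, both in electronic energy in the gas phase. In the same way, set against B3LYP-D3(BJ)/def2-SVP, ωB97X-D/def2-SVP//B3LYP-D3(BJ)/def2-SVP raises the barrier, counted from the separated molecules, by 2.9 kcal/mol, both in electronic energy in the gas phase. With the other basis set, set against B3LYP-D3(BJ)/def2-SVP, ωB97X-D/def2-TZVP//B3LYP-D3(BJ)/def2-SVP raises the barrier, counted from the separated molecules, by 6.5 kcal/mol, both in electronic energy in the gas phase.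

One choice remains, the standard state, and with it the computed value is a barrier of 31.2 kcal/mol in free energy (low modes after Grimme, 1 M) above the separated molecules at ωB97M-V/def2-TZVP//B3LYP-D3(BJ)/def2-SVP in the gas phase.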